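Exam question: what barrier and what reaction energy does the step below have at each of five levels of theory, and how far does each barrier lie from the one at the level where the geometries were optimised?

The step is drawn as `CC(C)Oc1ccc([N:1]2[CH2:8][C:7]2(C#N)C#N)cc1>>CC(C)Oc1ccc([N+:1](=[CH2:8])[C-:7](C#N)C#N)cc1`. On the left, N1 carries an aryl ring whose para position holds an isopropoxy group, and N1 sits in a three-membered ring with the methylene carbon C8 and the quaternary carbon C7. Both cyano groups stand on C7, and C8 bears only hydrogen beside its ring bonds. Reading to the right, C7-C8 breaks, so the ring is gone. N1 stays bonded to both carbons and keeps its aryl ring. N1-C8 rises to a double bond in the drawing, which leaves a formal positive charge on N1 and a formal negative charge on C7. The step drawn here, read from left to right, is a ring opening of an aziridine to an azomethine ylide.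

The saddle point and the minima on both sides were optimised at B3LYP-D3(BJ)/def2-SVP, and each of the other levels is a single point on those structures. Three questions are open. How high is the barrier at the level of the geometry? What does a change of basis set give while the functional stays the same? And what do two other functionals give with one basis set?

What follows is electronic energy at B3LYP-D3(BJ)/def2-SVP in the gas phase wherever nothing else is named, with each barrier counted from the reactant at its lowest located minimum. For this ring opening the calculation finds a barrier in electronic energy above the reactant at its lowest located minimum at B3LYP-D3(BJ)/def2-SVP in the gas phase that comes to 23.7 kcal/mol. Keeping the functional and changing the basis set brings a barrier in electronic energy above the reactant at its lowest located minimum at B3LYP-D3(BJ)/6-31G(d)//B3LYP-D3(BJ)/def2-SVP in the gas phase that comes to 25.3 kcal/mol. The next basis set yields a barrier in electronic energy above the reactant at its lowest located minimum at B3LYP-D3(BJ)/def2-TZVP//B3LYP-D3(BJ)/def2-SVP in the gas phase that comes to 24.3 kcal/mol. Turning to a second functional, the saddle point stands at a barrier in electronic energy above the reactant at its lowest located minimum at PBE0-D3(BJ)/def2-TZVP//B3LYP-D3(BJ)/def2-SVP in the gas phase that comes to 28.0 kcal/mol. The third functional gives a barrier in electronic energy above the reactant at its lowest located minimum at ωB97X-D/def2-TZVP//B3LYP-D3(BJ)/def2-SVP in the gas phase that comes to 29.9 kcal/mol.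

Now the other end of the path, the open product set against the closed ring. The step from left to right carries a -3.5 kcal/mol reaction energy in electronic energy between the separate, relaxed molecules of the two sides at B3LYP-D3(BJ)/def2-SVP in the gas phase. The change of basis set brings a -1.9 kcal/mol reaction energy in electronic energy between the separate, relaxed molecules of the two sides at B3LYP-D3(BJ)/6-31G(d)//B3LYP-D3(BJ)/def2-SVP in the gas phase. The next basis set yields a -4.1 kcal/mol reaction energy in electronic energy between the separate, relaxed molecules of the two sides at B3LYP-D3(BJ)/def2-TZVP//B3LYP-D3(BJ)/def2-SVP in the gas phase. The second functional gives a 1.0 kcal/mol reaction energy in electronic energy between the separate, relaxed molecules of the two sides at PBE0-D3(BJ)/def2-TZVP//B3LYP-D3(BJ)/def2-SVP in the gas phase. The third functional ends the series with a 3.0 kcal/mol reaction energy in electronic energy between the separate, relaxed molecules of the two sides at ωB97X-D/def2-TZVP//B3LYP-D3(BJ)/def2-SVP in the gas phase.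

What remains of the question is the shift of each barrier, taken in the same order of levels. Set against B3LYP-D3(BJ)/def2-SVP, B3LYP-D3(BJ)/6-31G(d)//B3LYP-D3(BJ)/def2-SVP raises the barrier, counted from the reactant at its lowest located minimum, by 1.6 kcal/mol, both in electronic energy in the gas phase. For the next basis set, set against B3LYP-D3(BJ)/def2-SVP, B3LYP-D3(BJ)/def2-TZVP//B3LYP-D3(BJ)/def2-SVP moves the barrier, counted from the reactant at its lowest located minimum, by 0.6 kcal/mol, which counts as about the same, both in electronic energy in the gas phase. Passing to the second functional, set against B3LYP-D3(BJ)/def2-SVP, PBE0-D3(BJ)/def2-TZVP//B3LYP-D3(BJ)/def2-SVP raises the barrier, counted from the reactant at its lowest located minimum, by 4.3 kcal/mol, both in electronic energy in the gas phase. Lastly, set against B3LYP-D3(BJ)/def2-SVP, ωB97X-D/def2-TZVP//B3LYP-D3(BJ)/def2-SVP raises the barrier, counted from the reactant at its lowest located minimum, by 6.1 kcal/mol, both in electronic energy in the gas phase.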